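`C/[N:6]=[N+:3](\C)[N-:1]C(=O)CC#N.Br[C:8]#[CH:7]`

Let us begin with what sits on the reacting atoms. In the three-nitrogen chain, N6 carries a methyl group. N3, in the middle, carries a second methyl group and the formal positive charge. N1 carries the formal negative charge and an acyl group whose chain ends in a cyano group. On the other partner, C8 bears bromine and C7 bears a hydrogen. We write the whole step out as `C/[N:6]=[N+:3](\C)[N-:1]C(=O)CC#N.Br[C:8]#[CH:7]>>C[N:6]1[N:3](C)[N:1](C(=O)CC#N)[CH:7]=[C:8]1Br`.

As drawn, from left to right, this step is a 1,3-dipolar cycloaddition of an azimine to an alkyne.

Two new bonds must form, N6-C8 and N1-C7. The drawn product holds a five-membered ring of three nitrogens and two carbons.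

What should this cost? The forecaster reasoned that the acyl group on N1 would leave the dipole less nucleophilic. It thought that the methyl on N6 and the bromine on C8 would cost some energy where they meet. The alkyne should also have to bend appreciably. It judged that the intrinsic reactivity of the azimine would pull the barrier down somewhat.

For the reaction energy, the forecaster reasoned that two strong nitrogen-carbon bonds would be gained against one pi bond of the alkyne and the delocalization of the dipole. It expected the lone pairs on three adjacent nitrogens to repel each other and hold back part of the gain. It concluded that the step would be clearly exothermic but not extreme.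

Before any energy goes on the board, we agree that barriers are counted from the separated molecules; unless something else is named they are given in electronic energy, in the gas phase, at ωB97M-V/def2-TZVP//B3LYP-D3(BJ)/def2-SVP. For the saddle point the calculation finds a barrier of 10.9 kcal/mol in electronic energy above the separated molecules at ωB97M-V/def2-TZVP//B3LYP-D3(BJ)/def2-SVP in the gas phase. The blind forecast of 17.0 kcal/mol for the barrier in electronic energy above the separated molecules at ωB97M-V/def2-TZVP//B3LYP-D3(BJ)/def2-SVP in the gas phase lies 6.1 kcal/mol over the calculated value.

Now we go through the kinds of energy. With zero-point energy we have a barrier of 11.7 kcal/mol in electronic energy with zero-point energy above the separated molecules at ωB97M-V/def2-TZVP//B3LYP-D3(BJ)/def2-SVP in the gas phase. Enthalpy comes next, with a barrier of 11.2 kcal/mol in enthalpy above the separated molecules at ωB97M-V/def2-TZVP//B3LYP-D3(BJ)/def2-SVP in the gas phase. Free energy is where we look now, and here going from electronic energy to free energy (harmonic, 1 atm) at B3LYP-D3(BJ)/def2-SVP in the gas phase raises the barrier, counted from the separated molecules, by 11.9 kcal/mol. On the board we write a barrier of 22.8 kcal/mol in free energy (harmonic, 1 atm) above the separated molecules at ωB97M-V/def2-TZVP//B3LYP-D3(BJ)/def2-SVP in the gas phase.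

The treatment of low modes after Grimme places each vibration's entropy between that of a harmonic oscillator and that of a free rotor, the softer the vibration, the closer to the rotor, while zero-point energy and enthalpy stay harmonic. With that treatment we write a barrier of 23.5 kcal/mol in free energy (low modes after Grimme, 1 atm) above the separated molecules at ωB97M-V/def2-TZVP//B3LYP-D3(BJ)/def2-SVP in the gas phase.

The last thing to vary is the standard state. The harmonic treatment now gives a barrier of 20.9 kcal/mol in free energy (harmonic, 1 M) above the separated molecules at ωB97M-V/def2-TZVP//B3LYP-D3(BJ)/def2-SVP in the gas phase. The low-mode treatment gives a barrier of 21.6 kcal/mol in free energy (low modes after Grimme, 1 M) above the separated molecules at ωB97M-V/def2-TZVP//B3LYP-D3(BJ)/def2-SVP in the gas phase.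

Where does the step lead? We find a reaction energy in electronic energy between the minima at the two ends of the path at B3LYP-D3(BJ)/def2-SVP in the gas phase that comes to -53.3 kcal/mol. We also find a reaction energy in electronic energy between the minima at the two ends of the path at ωB97M-V/def2-TZVP//B3LYP-D3(BJ)/def2-SVP in the gas phase that comes to -53.9 kcal/mol. We then note a reaction energy in electronic energy between the separate, relaxed molecules of the two sides at ωB97M-V/def2-TZVP//B3LYP-D3(BJ)/def2-SVP in the gas phase that comes to -65.1 kcal/mol. The blind forecast of -42.0 kcal/mol for the reaction energy in electronic energy between the separate, relaxed molecules of the two sides at ωB97M-V/def2-TZVP//B3LYP-D3(BJ)/def2-SVP in the gas phase lies 23.1 kcal/mol over the calculated value.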